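`C[Si](C)(C)O/[CH:8]=[CH:6]/[CH:9]=[CH:1]\[CH:7]=[CH2:5]`

Notes to self on the ring closure of the silyloxy triene. Start with the bookkeeping of bonds. One new sigma bond is made: C5-C8 forms, joining the two ends of the chain. As drawn, C5-C7, C1-C9 and C6-C8 each drop to a single bond, while C7-C1 and C9-C6 each rise to a double bond. No bond is broken outright.

The reactant is `C[Si](C)(C)O/[CH:8]=[CH:6]/[CH:9]=[CH:1]\[CH:7]=[CH2:5]`, an open chain of six carbons with three double bonds. C8 is the end that carries the trimethylsilyloxy group, C5 is the plain methylene end. The double bond in the middle, C1-C9, is the one drawn cis. The product is `C[Si](C)(C)O[C@H:8]1[CH2:5][CH:7]=[CH:1][CH:9]=[CH:6]1`, a six-membered ring with two double bonds left. C8 is now a stereocentre bearing the oxygen substituent, and C5 is the ring methylene next to it.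

Questions to carry along the path. How far apart are C5 and C8 at the start of the stretch in which the bonds change, and what does the energy stand at there? Where on that stretch does the transition state lie? How much of a bond is there between C5 and C8 near the top? How high is the top? Does the path pass through one stage or several?

Two conventions, so that I do not mix things up when I reread this. On energies: barriers are counted from the minimum at the reactant end of the path; unless something else is named they are given in electronic energy, in the gas phase, at B3LYP-D3(BJ)/def2-SVP. On bonding: by bond order is meant the Wiberg bond order in the IAO basis.

Start at the reactant end and look at the two chain ends, C5 and C8. In the calculation, at 5% of the stretch of the path in which the bonds change the electronic energy at B3LYP-D3(BJ)/def2-SVP in the gas phase is 9.3 kcal/mol above the minimum at the reactant end of the path, with C5-C8 at 2.77 Å (bond order 0.07).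

Next thing to watch is the same pair of atoms close to the top of the profile, again with distance and bond order read side by side. There, at 49% of that stretch the energy is 16.2 kcal/mol, with C5-C8 at 2.25 Å (bond order 0.43).

Where is the saddle point itself? On the computed path, the transition state comes at 45% of the stretch of the path in which the bonds change. As a classification, judged by how far the bond changes have come, the transition state is early. For the new bond taken alone, C5-C8 is half changed at 54% of the stretch of the path in which the bonds change.

On the number of stages, the path has a single stage.

Now the height. The path's own top corresponds to a barrier in electronic energy above the minimum at the reactant end of the path at B3LYP-D3(BJ)/def2-SVP in the gas phase that comes to 16.3 kcal/mol. A single-point refinement on the same geometries yields a barrier in electronic energy above the minimum at the reactant end of the path at ωB97M-V/def2-TZVP//B3LYP-D3(BJ)/def2-SVP in the gas phase that comes to 18.8 kcal/mol.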